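What happens to the bonds in the step `C[C:2](=O)[CH:3](C)[C:8](C)=[CH2:6]>>C[C:2](=O)[C:8]1(C)[CH2:6][CH:3]1C`, and how high is its barrier? Two bonds have to be made and one broken: C3-C6 forms, C2-C8 forms and C3-C2 breaks, and C8-C6 drops to a single bond. What is called its class here: steps of two public data sets, computed anew, whose bonds form, break and change in order between the same elements and in the same pattern as this one's.

The step has one reactant and one product, and the two are isomers: no atom enters or leaves. Neither structure carries a formal charge. The reactant is an open-chain ketone with a carbon-carbon double bond at the end of its chain, and it holds no ring. The carbonyl carbon C2 bears a methyl group, the ketone oxygen and C3. C3 bears one hydrogen, a methyl group, C2 and C8, and so it stands between the carbonyl carbon and the double bond. C8 is the inner carbon of the double bond; it bears a methyl group, C3 and the methylene end C6, which carries two hydrogens.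

The acetyl unit, C2 with its methyl group and its oxygen, leaves C3 and ends up on C8, its neighbour in the chain. C3 takes C6 in its place. The acetyl unit keeps its carbon-oxygen double bond, each of the three methyl groups remains on the carbon that bore it, and no bond to hydrogen forms or breaks. At the saddle point the reacting atoms form a ring of four atoms.

The product is a cyclopropane: its new three-membered ring consists of C3, C6 and C8, with the acetyl unit and a methyl group on C8, a methyl group and one hydrogen on C3, and two hydrogens on C6.

Barriers from the minimum at the reactant end of the path, in electronic energy, in the gas phase, on geometries optimised at B3LYP-D3(BJ)/def2-SVP. The barrier of this step: 79.9 kcal/mol at M06-2X/def2-TZVP; 81.0 kcal/mol at ωB97M-V/def2-TZVP; the move, +1.1 kcal/mol. The class's own record, 256 steps computed alike: a median move of +0.8 kcal/mol, eight of ten from -0.4 kcal/mol to +2.1 kcal/mol: this step lies inside that span. A next step of this class computed alike: its barrier at M06-2X/def2-TZVP plus the class's median, give or take 1.3 kcal/mol, is what to expect at ωB97M-V/def2-TZVP: it held in eight of ten or more of these steps. For this step too the sum came within the allowance: 80.7 kcal/mol, 0.3 kcal/mol from its barrier at ωB97M-V/def2-TZVP; taken as it is, the barrier at M06-2X/def2-TZVP misses that at ωB97M-V/def2-TZVP by 1.1 kcal/mol; this step is one of the 256 steps counted.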